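Exam question: in the step `c1[nH]c[c:8]([NH2:2])[n:6]1>>c1[nH][cH+][nH:6][c:8]1[NH-:2]`, which bonds change, how far and which way is the barrier corrected between two kinds of energy, and what margin does a further step of the class ask for?

The reactant `[NH2:2][c:8]1c[nH]c[n:6]1` carries an amino group, N2 with its two hydrogens, on the ring carbon C8, and right next to C8 stands the ring nitrogen N6, which bears no hydrogen. What changes in this step is this: a hydrogen-nitrogen bond forms and a hydrogen-nitrogen bond breaks; the class of this step holds steps that start from one molecule, taken from two public data sets and computed anew, that share one pattern of such changes with it. In the steps of one class the same bonds change and the same ones share an atom; the members have at most 10 non-hydrogen atoms.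

The reactant is a neutral five-membered ring of three carbons and two nitrogens. N6 and the second ring nitrogen, which bears a hydrogen of its own, are separated by one ring carbon with one hydrogen. C8 bears no hydrogen, and its ring neighbours are N6 and a further carbon with one hydrogen. N2 and N6 are not bonded to each other; both are bonded to C8, so the two nitrogens stand one atom apart. One of the two hydrogens on N2 is H2. The N2-H2 bond breaks and the N6-H2 bond forms in the same step, and H2 is the atom these two bonds share. In the product `[NH-:2][c:8]1c[nH][cH+][nH:6]1`, N6 bears the former H2, N2 bears one hydrogen and a formal negative charge, and the ring carbon between the two ring nitrogens bears a formal positive charge.

The two barriers are taken from the minimum at the reactant end of the path; one level serves throughout, B3LYP-D3(BJ)/def2-SVP, for geometries and harmonic frequencies too; free energies are for an ideal gas at 1 atm, 298.15 K; in this class one molecule passes through the saddle point. Three terms lead from the electronic barrier to the free energy of activation: zero-point energy, thermal enthalpy, and minus the temperature times the entropy, each as a change. -4.5 kcal/mol: that is the correction of this step, whose barrier is 60.8 kcal/mol in electronic energy and 56.3 kcal/mol in free energy. The entropy term alone comes to -0.4 kcal/mol: a single molecule keeps its translation and nearly all its rotation on the way to the saddle point. In the 60 steps counted for this class the median correction is -3.3 kcal/mol, four in five from -4.0 kcal/mol to -2.1 kcal/mol; this step's correction lies under that range. With only the electronic barrier of a further step in hand: take off 3.3 kcal/mol, keep 1.2 kcal/mol as margin; at least four of five counted steps lay inside. Tried on this step: 60.8 kcal/mol with 3.3 kcal/mol taken off comes to 57.5 kcal/mol; the calculation gives 56.3 kcal/mol: 1.2 kcal/mol off, inside the margin; the margin is the greater distance from the median to an end of the range, so a step past the end nearer the median may still fall inside it.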